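`C[C:7]1=[C:6](C)[C@H:1](c2ccco2)[C:3]1=O`

C3-C1, C3-C7, C6-C1, C7-C6: which of these bonds have to be made or broken in `C[C:7]1=[C:6](C)[C@H:1](c2ccco2)[C:3]1=O>>C[C:7](/[C:6](C)=[CH:1]/c1ccco1)=[C:3]=O`? As drawn, from left to right, this step is an electrocyclic ring opening of a cyclobutenone to a vinylketene. On the left you have a four-membered carbon ring that holds a ketone and one carbon-carbon double bond. On the right you have an open chain: a ketene joined to an alkene that ends in a furan ring. What is gone? C3-C1 breaks, and the ring is open. Does any atom find a new partner? No: the other changes in the drawing are changes of bond order between atoms that were already neighbours. C3-C7 rises to a double bond, and C3 now has two double bonds, one to C7 and one to its oxygen. C7-C6 drops to a single bond. C6-C1 rises to a double bond. And what sits at these atoms? You find a methyl group on C7 and another on C6. C1 carries a hydrogen and the furyl group, attached through the furan carbon next to the ring oxygen. In the reactant C1 is a stereocentre; in the product the furyl group stands trans to C7 across C6-C1.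

A reaction energy is the difference between the minima at the two ends of the path; the energies are electronic, in the gas phase; the geometries come from B3LYP-D3(BJ)/def2-SVP and stay the same at both levels. From B3LYP-D3(BJ)/def2-SVP to B3LYP-D3(BJ)/def2-TZVP this step's reaction energy goes from 1.7 kcal/mol to 0.1 kcal/mol: a shift of -1.6 kcal/mol. Within the class, over 127 counted steps, the same change of level shifts the reaction energy by -1.7 kcal/mol in the median, by -2.2 kcal/mol to -1.0 kcal/mol in eight of ten; this step, one of those counted, lies inside that span. As to a further step of the class, its reaction energy at B3LYP-D3(BJ)/def2-SVP less 1.7 kcal/mol stands for the one at B3LYP-D3(BJ)/def2-TZVP, allowing 0.7 kcal/mol, as far as that span reaches from the median; the margin tells how well the one level can stand in for the other in this class, not how accurate either is. Applied to this step, the rule turns 1.7 kcal/mol into 0.0 kcal/mol (less 1.7 kcal/mol), against 0.1 kcal/mol at B3LYP-D3(BJ)/def2-TZVP; 0.1 kcal/mol apart, inside the margin.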